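`CC(=O)[N-:7]/[N+:1](C)=[N:2]/C.CC(=O)O[CH:6]=[CH2:9]`

What happens to the barrier of this cycloaddition when the acetyl group on N7 of the dipole becomes a trifluoroacetyl group?

Start with the drawing. The acetyl partner is `CC(=O)[N-:7]/[N+:1](C)=[N:2]/C`, a chain of three nitrogens. N7 carries the acyl group and the formal negative charge, N1 carries a methyl group and the formal positive charge, and N2 carries the other methyl group. The alkene is `CC(=O)O[CH:6]=[CH2:9]`: C6 bears the acetoxy group and C9 is the methylene end. Two bonds form, N2-C9 and N7-C6. They close a ring of five atoms in the product. The trifluoroacetyl partner, `C/[N:2]=[N+:1](\C)[N-:7]C(=O)C(F)(F)F`, differs in one place: three fluorines replace the three hydrogens of the methyl group on the carbonyl carbon. The acyl group as a whole stands on N7, an atom that gains a bond. The fluorines sit on the carbon beyond the carbonyl carbon.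

From these structures the forecaster reasoned that the three fluorines would make the carbonyl far more withdrawing. It expected density to be pulled off N7 and through the dipole. The forecaster argued that this should lower the empty orbital of the dipole and narrow its gap to the filled orbital of the alkene. It reasoned that the transition state would gain stabilisation from that. The forecaster concluded that the trifluoroacetyl member would have the lower barrier, and it guessed a definite margin.

For the energies, what follows is electronic energy at ωB97M-V/def2-TZVP on geometries from B3LYP-D3(BJ)/def2-SVP in the gas phase wherever nothing else is named, with each barrier counted from the separated molecules. The blind forecast that the trifluoroacetyl member would have the lower barrier does not hold: the barrier in electronic energy above the separated molecules at ωB97M-V/def2-TZVP//B3LYP-D3(BJ)/def2-SVP in the gas phase for the trifluoroacetyl member, 15.5 kcal/mol, is higher than that for the acetyl member, 13.3 kcal/mol. Now the size of the gap: the blind forecast of 2.5 kcal/mol for the gap by which the trifluoroacetyl member would lie below the other, both barriers taken in electronic energy above the separated molecules at ωB97M-V/def2-TZVP//B3LYP-D3(BJ)/def2-SVP in the gas phase, came out 4.7 kcal/mol too large. From one member to the other, the barrier in electronic energy above the separated molecules at ωB97M-V/def2-TZVP//B3LYP-D3(BJ)/def2-SVP in the gas phase of the acetyl member lies 2.2 kcal/mol below that of the trifluoroacetyl member.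

Now look inside the two transition states, one bond at a time. A word on terms comes in here: by bond order is meant the Wiberg bond order in the IAO basis, by charge the IAO charge, at B3LYP-D3(BJ)/def2-SVP. The changed group stands on N7. The next bond to ask about is N7-C6. N7-C6 at the transition state of the acetyl member, 2.17 Å, is shorter than that bond at the transition state of the trifluoroacetyl member, 2.22 Å. The bond at the other end of the dipole is N2-C9. There, N2-C9 at the transition state of the acetyl member, 2.04 Å, is longer than that bond at the transition state of the trifluoroacetyl member, 1.98 Å. Within a single structure the two bonds can be compared as well. For the acetyl member, N2-C9 at the transition state of the acetyl member, 2.04 Å, is shorter than N7-C6, 2.17 Å. For the trifluoroacetyl member, at the transition state of the trifluoroacetyl member, N2-C9 is further along than N7-C6. On the position along the path, the transition state is early in both members.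

Turn now to the charges. C6 bears the acetoxy group, and the charge on C6 at the transition state of the trifluoroacetyl member, 0.11 e, is more positive than that at the transition state of the acetyl member, 0.08 e. Elsewhere, the two members are about the same in the charge on N7 and the charge on C9, all at the transition state.

Where the step ends is the remaining question: the reaction energy in electronic energy between the separate, relaxed molecules of the two sides at ωB97M-V/def2-TZVP//B3LYP-D3(BJ)/def2-SVP in the gas phase for the acetyl member, -54.3 kcal/mol, is lower than that for the trifluoroacetyl member, -51.4 kcal/mol. Finally, a second pair of barriers to set beside the first: the barrier in electronic energy above the separated molecules at B3LYP-D3(BJ)/def2-SVP in the gas phase for the trifluoroacetyl member, 6.1 kcal/mol, and that for the acetyl member, 6.1 kcal/mol, are about the same.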